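`C[C:8]([CH:9]=[CH2:3])=[CH2:2].CO/[CH:7]=[CH:4]/C#N`

C3-C7 forms, joining one methylene end of the diene to the alkene carbon with the methoxy group, and C2-C4 forms, joining the other methylene end to the alkene carbon with the cyano group. Those are the two new carbon-carbon single bonds this job needs, and no bond breaks outright. The rest is a reshuffling of double bonds: C3-C9 drops to a single bond, C8-C2 drops to a single bond, C7-C4 drops to a single bond, and C9-C8 rises to a double bond.

The diene is isoprene, `C[C:8]([CH:9]=[CH2:3])=[CH2:2]`, a chain of four carbons running C2, C8, C9, C3, with a double bond at each end. C8 carries a methyl group, C9 carries one hydrogen, and C2 and C3 are the two methylene ends. The alkene is `CO/[CH:7]=[CH:4]/C#N`, with one hydrogen on each of its two carbons. C7 carries the methoxy group through its oxygen, and C4 carries the cyano group through its carbon. As drawn, these two groups stand on opposite sides of the double bond.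

The product is `CO[C@@H:7]1[CH2:3][CH:9]=[C:8](C)[CH2:2][C@H:4]1C#N`. Walk round its ring and you pass C7, C3, C9, C8, C2 and C4, then return to C7: a six-membered carbon ring. The methyl group stays on C8, which is now one end of the ring's one double bond, with C9 and its hydrogen at the other end. C3 is a ring methylene between C9 and C7, and C2 is a ring methylene between C8 and C4. The methoxy group stays on C7 and the cyano group stays on C4, so these two groups sit on neighbouring ring carbons. One ring atom, C2, stands between the methyl-bearing C8 and the cyano-bearing C4. C7 and C4 are both stereocentres in the product as drawn, and each keeps one hydrogen.

For this reaction's class there is a card, counted over 49 reactions that we computed ourselves; as drawn, each is a Diels-Alder reaction, and each has a path that joins its two ends; all of them are computed here along the path that puts the dienophile's carbonyl, cyano or nitro group endo (under the diene, towards its two inner carbons) and places the carbon that bears it 1,3 to the diene's substituted carbon on the new ring, and pair a 2-substituted open-chain diene with an (E)-1,2-disubstituted alkene. A barrier counts from the separated molecules; all energies are electronic, at ωB97M-V/def2-TZVP//B3LYP-D3(BJ)/def2-SVP in the gas phase. On the card the middle eight tenths of the barriers run from 15.5 kcal/mol to 25.4 kcal/mol, around a median of 19.3 kcal/mol. With each member left out in turn, the median of the others misses its barrier by 3.1 kcal/mol on the mean and comes within two kcal/mol for 37% of them. Made without this reaction, the estimate is 19.3 kcal/mol. The calculation gives a barrier of 27.8 kcal/mol. This barrier lies over the upper end of the span in which eight of ten of the card's barriers lie. The estimate is 8.5 kcal/mol too low; this miss is larger than the card's mean error, 3.1 kcal/mol. At the saddle point, for C3-C7 eight of ten of the card's reactions have 2.07 Å to 2.22 Å, the card estimates 2.15 Å, and the calculation gives 2.15 Å; for C2-C4 eight of ten of the card's reactions have 2.24 Å to 2.47 Å, the card estimates 2.33 Å, and the calculation gives 2.28 Å. By how far its bonds have changed, this is an early transition state.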